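`C/[N+:7]([CH2-:4])=[CH:9]\[C:1](C)=O.C[C:3]#[C:6]Br>>C[N:7]1[CH2:4][C:6](Br)=[C:3](C)[C@H:9]1[C:1](C)=O`

`C/[N+:7]([CH2-:4])=[CH:9]\C#N.C[C:3]#[C:6]Br>>C[N:7]1[CH2:4][C:6](Br)=[C:3](C)[C@@H:9]1C#N`

As drawn, from left to right, either reaction is a 1,3-dipolar cycloaddition of an azomethine ylide to an alkyne.

The single change between the two structures is the group on C9: an acetyl group in the acetyl member, a cyano group in the cyano member. Everything else is common to both reactions. In the azomethine ylide, N7 has a methyl group and a formal positive charge; it is double-bonded to C9 and single-bonded to C4, a methylene carbon with a formal negative charge. C9 carries one hydrogen beside the varied group, and in the acetyl member C1 is the carbonyl carbon attached to it. The alkyne has a triple bond C3-C6, with a methyl group on C3 and bromine on C6. Two bonds form, C9-C3 and C4-C6, and none breaks. C3-C6 drops to a double bond, and the double bond between N7 and C9 becomes a single bond, which removes both formal charges. The varied group thus stands directly on an atom that gains a bond. Each product is a five-membered ring of N7, C4, C6, C3 and C9, with a methyl group on N7, bromine on C6, a methyl group on C3, and the acetyl or cyano group on C9.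

The zero of both barriers is the separated molecules; a gap is called only where it is larger than 1.0 kcal/mol; one set of geometries, from B3LYP-D3(BJ)/def2-SVP, serves both levels; the numbers compared are electronic energies in the gas phase.

For the acetyl member the barrier at M06-2X/def2-TZVP is 5.6 kcal/mol, for the cyano member it is 3.2 kcal/mol, a gap of 2.4 kcal/mol with the cyano member as the lower.

The barriers at ωB97M-V/def2-TZVP are 4.7 kcal/mol for the acetyl member and 2.4 kcal/mol for the cyano member: the cyano member has the lower one, by 2.3 kcal/mol.

Between M06-2X/def2-TZVP and ωB97M-V/def2-TZVP the two barriers move by -0.9 kcal/mol (the acetyl member) and -0.8 kcal/mol (the cyano member); taken as the cyano member's barrier less the acetyl member's, the gap is -2.4 kcal/mol at M06-2X/def2-TZVP and -2.3 kcal/mol at ωB97M-V/def2-TZVP, a move of 0.1 kcal/mol.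

Among 77 counted pairs that 77 reactions of the class form, a single barrier moves by a median of 0.6 kcal/mol, the gap of a pair by a median of 0.2 kcal/mol, signs left aside; eight of ten gaps keep within 0.3 kcal/mol; where the gap is called at M06-2X/def2-TZVP, in 51 pairs, the order holds at ωB97M-V/def2-TZVP in 45, turns in none and is too close to call in 6; this pair is one of those counted.

For a further pair of this class, the estimate of the gap at ωB97M-V/def2-TZVP is the gap at M06-2X/def2-TZVP, to within 0.3 kcal/mol in eight cases of ten; the barriers themselves move at least twice as far: 0.6 kcal/mol in the median against 0.2 kcal/mol; what is counted is how the change of level carries through a pair, not the error of either level.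

Worked on this pair: a move of 0.1 kcal/mol, within the 0.3 kcal/mol that eight of ten keep; the cyano member has the lower barrier at M06-2X/def2-TZVP and at ωB97M-V/def2-TZVP alike: the order holds.

How often such an estimate holds was counted on some computed cases of the class; for further cases it may hold less often.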